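Which groups sit on or next to the reacting atoms of `CC(C)(C)[C:9]([C+](F)[CH:8]=[CH2:7])=[CH2:3]>>CC(C)(C)[C:9]1=C(F)[CH+:8][CH2:7][CH2:3]1`? The reactant `[CH2:7]=[CH:8][C+](F)[C:9](=[CH2:3])C(C)(C)C` is a chain of five carbons: C3, C9, a fluorine-bearing carbon, C8 and C7. Its two ends are plain methylene groups, with two hydrogens each on C3 and C7 and no other substituent. Next to C3 stands C9, which bears a tert-butyl group. Next to C7 stands C8, which bears one hydrogen. The middle carbon of the chain has no label; it carries the fluorine and, as drawn, the formal positive charge, and it is bonded to both C9 and C8.

Where do the double bonds lie in this cation? C9 is doubly bonded to C3, and C8 is doubly bonded to C7. The fluorine-bearing carbon therefore stands between two carbon-carbon double bonds, and the two methylene groups stand at the outer ends of those double bonds.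

The step drawn here, read from left to right, is a 4 pi electrocyclic ring closure of a pentadienyl cation.

What does the product look like? The structure `CC(C)(C)[C:9]1=C(F)[CH+:8][CH2:7][CH2:3]1` holds a five-membered ring made up of all five carbons of the chain. The tert-butyl group stays on C9 and the fluorine stays on its carbon, and these two neighbouring ring carbons are now joined by the drawn double bond. C8 keeps its one hydrogen and carries the formal positive charge, right next to the fluorine-bearing carbon. C3 and C7 are both still methylene groups, now side by side in the ring.

Which bonds change between the labelled atoms? One bond forms: C7-C3, which joins the two methylene ends, so the chain closes on itself. C7-C8 drops to a single bond. C9-C3 drops to a single bond. No bond breaks, and no atom enters or leaves, so reactant and product are isomers.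

How far has C7-C3 come at the saddle point of this step, and where does the step stand among its like?

A bond's progress is the share made of its change in Wiberg bond order from end to end of the path; the energies, electronic, in the gas phase, at B3LYP-D3(BJ)/def2-SVP, count from the minimum at the reactant end of the path. 7.8 kcal/mol up to the saddle point, -24.6 kcal/mol from end to end of the path. The saddle point has C7-C3 at 2.28 Å (bond order 0.35).

There the forming bond has come 31% of its way; in its class, 180 steps computed alike, the median is 29% and eight of ten lie between 21% and 43%: this step lies inside that span. Cut in two at their median reaction energy, -21.1 kcal/mol, these steps part so: the more downhill half has its saddle points at a median of 25%, the other half at 38%: in this class the bonds have come less far at the saddle points of the more downhill steps; this step is of the more downhill half. Three classes, computed alike and ordered by their median reaction energies, each with that median and, behind it, the median of how far the bonds have come at its saddle points: 104 steps of the kind a 1,5-electrocyclisation of an N-vinyl nitrile imine: -39.9 kcal/mol, 26%; this step's own class, 180 steps: -21.1 kcal/mol, 29%; 201 steps of the kind a loss of carbon dioxide from a 1,3,4-oxathiazol-2-one to a nitrile sulfide: +8.4 kcal/mol, 62%. Within 14 points of the median of this step's class: there lie eight of ten or more of its steps, and so much a next step of the class has to allow for; less far the more downhill that next step is. At the more reliable ωB97M-V/def2-TZVP the median reaction energy for the 1,5-electrocyclisation of an N-vinyl nitrile imine would be about -51 kcal/mol in place of -39.9 kcal/mol. At ωB97M-V/def2-TZVP the median reaction energy for the loss of carbon dioxide from a 1,3,4-oxathiazol-2-one to a nitrile sulfide would be about +17 kcal/mol in place of +8.4 kcal/mol.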